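`COC(=O)[c:6]1[n:9][n:4][n:1](C2CC2)[n:3]1`

How high is the barrier of this step, and where does that number start counting from?

Begin with the drawing, before any energy. The reactant is a five-membered ring. Going round it, one meets C6, N9, N4, N1 and N3. The ester group sits on C6, and the cyclopropyl group sits on N1. The step as drawn is `COC(=O)[c:6]1[n:9][n:4][n:1](C2CC2)[n:3]1>>COC(=O)[C:6]#[N+:3][N-:1]C1CC1.[N:9]#[N:4]`. The step drawn here, read from left to right, is a loss of dinitrogen from a 2,5-disubstituted tetrazole to a nitrile imine. C6-N9 breaks and N1-N4 breaks, and N9 and N4 leave as dinitrogen. In the drawn product, C6 and N3 are joined by a triple bond, N3 carries a positive formal charge and N1 a negative one.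

From the structures alone, one would expect a slow step. The forecaster reasoned that the ring must give up its delocalisation before the triple bond of dinitrogen is formed. The ester group should help by conjugating with the developing carbon-nitrogen multiple bond and by taking up negative charge. The cyclopropyl group was thought to help the anionic nitrogen end slightly. Both effects were expected to be small. The forecaster also reasoned that opening the ring to a reactive dipole should cost more than the dinitrogen triple bond returns. It expected the step to lie uphill in electronic energy, and it thought the ester conjugation would temper that cost.

Now the climb itself. What follows is electronic energy at ωB97M-V/def2-TZVP on geometries from B3LYP-D3(BJ)/def2-SVP in the gas phase wherever nothing else is named, with each barrier counted from the reactant at its lowest located minimum. For this ring the calculation gives a barrier of 48.4 kcal/mol in electronic energy above the reactant at its lowest located minimum at ωB97M-V/def2-TZVP//B3LYP-D3(BJ)/def2-SVP in the gas phase. The blind forecast of 41.0 kcal/mol for the barrier in electronic energy above the reactant at its lowest located minimum at ωB97M-V/def2-TZVP//B3LYP-D3(BJ)/def2-SVP in the gas phase lies 7.4 kcal/mol under the calculated value.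

The next question is where the count starts. One other zero is available on this path, and with it the calculation returns a barrier of 48.4 kcal/mol in electronic energy above the minimum at the reactant end of the path at ωB97M-V/def2-TZVP//B3LYP-D3(BJ)/def2-SVP in the gas phase.

Now keep the geometries and change the method. On the geometries optimised at B3LYP-D3(BJ)/def2-SVP, the saddle point's and those of the minima on both sides, the barrier in electronic energy above the reactant at its lowest located minimum in the gas phase comes to 40.0 kcal/mol at B3LYP-D3(BJ)/def2-SVP, 36.5 kcal/mol at B3LYP-D3(BJ)/def2-TZVP, 47.0 kcal/mol at M06-2X/6-311+G(d,p), 47.2 kcal/mol at M06-2X/def2-TZVP and 48.4 kcal/mol at ωB97M-V/def2-TZVP. Take the shifts one at a time, each counted from the level of the geometry. Going from B3LYP-D3(BJ)/def2-SVP to B3LYP-D3(BJ)/def2-TZVP//B3LYP-D3(BJ)/def2-SVP, in electronic energy in the gas phase, lowers the barrier, counted from the reactant at its lowest located minimum, by 3.5 kcal/mol. A different functional comes next, and going from B3LYP-D3(BJ)/def2-SVP to M06-2X/6-311+G(d,p)//B3LYP-D3(BJ)/def2-SVP, in electronic energy in the gas phase, raises the barrier, counted from the reactant at its lowest located minimum, by 7.0 kcal/mol. With that same functional on the other basis set, going from B3LYP-D3(BJ)/def2-SVP to M06-2X/def2-TZVP//B3LYP-D3(BJ)/def2-SVP, in electronic energy in the gas phase, raises the barrier, counted from the reactant at its lowest located minimum, by 7.2 kcal/mol.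

Last comes where the step leads. The calculation finds a reaction energy of 20.7 kcal/mol in electronic energy between the minima at the two ends of the path at ωB97M-V/def2-TZVP//B3LYP-D3(BJ)/def2-SVP in the gas phase. The same step shows a reaction energy of 23.1 kcal/mol in electronic energy between the separate, relaxed molecules of the two sides at ωB97M-V/def2-TZVP//B3LYP-D3(BJ)/def2-SVP in the gas phase. The geometry's own level gives a reaction energy of 18.6 kcal/mol in electronic energy between the minima at the two ends of the path at B3LYP-D3(BJ)/def2-SVP in the gas phase. The blind forecast of 18.0 kcal/mol for the reaction energy in electronic energy between the separate, relaxed molecules of the two sides at ωB97M-V/def2-TZVP//B3LYP-D3(BJ)/def2-SVP in the gas phase lies 5.1 kcal/mol under the calculated value.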